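Which bonds have to be made and broken in `CO/[CH:4]=[CH:5]/[O:1][CH2:3][C:8]#[CH:7]>>CO[C@H:4]([CH:7]=[C:8]=[CH2:3])[CH:5]=[O:1]`?

As drawn, from left to right, this step is a propargyl Claisen-type [3,3]-sigmatropic rearrangement to an allene.

Two sigma bonds are at stake: C4-C7 forms and O1-C3 breaks. To place them, read the reactant along its backbone of six atoms. C4 carries a methoxy group and one hydrogen, and it is joined by a double bond to C5. C5 carries one hydrogen and is bonded to O1, which makes the molecule an enol ether, with the methoxy group and O1 drawn trans across that double bond. O1 is bonded in turn to C3, a methylene carbon. C3 is bonded to C8, and C8 is joined by a triple bond to C7, the terminal alkyne carbon with its one hydrogen. So C4 and C7 are the two ends of the backbone, and O1-C3 lies in its middle. Four further bonds change their order in the same step. C5-O1 rises to a double bond, and C3-C8 rises to a double bond. C4-C5 drops to a single bond, and C8-C7 goes from a triple to a double bond. At the saddle point the reacting atoms C4, C5, O1, C3, C8 and C7 form a ring of six atoms. New in the product are the C4-C7 bond, an aldehyde group with O1 as its oxygen, and an allene along C7, C8 and C3 that ends in a methylene group. C4 is a stereocentre bearing the methoxy group, one hydrogen, C5 and C7.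

On geometries from B3LYP-D3(BJ)/def2-SVP throughout: electronic energies in the gas phase, with barriers from the reactant at its lowest located minimum.

Between M06-2X/def2-TZVP and ωB97M-V/def2-TZVP this step's barrier moves by -0.8 kcal/mol: from 30.3 kcal/mol to 29.5 kcal/mol.

Eight of ten of the 112 steps of its class computed alike show a move between -1.8 kcal/mol and -0.9 kcal/mol, with a median of -1.2 kcal/mol: this step lies over the upper end of that span.

Add the class's median to a barrier at M06-2X/def2-TZVP: in eight of ten or more of these steps the sum lay within 0.6 kcal/mol of the barrier at ωB97M-V/def2-TZVP; on a next step of the class allow for as much.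

Tried on this step: 29.1 kcal/mol expected, 29.5 kcal/mol found at ωB97M-V/def2-TZVP: off by 0.4 kcal/mol, inside the allowance.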